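In `[CH2:12]=[CH:2][CH2:6][O:9][c:5]1[cH:3][cH:8][c:1]([N+](=O)[O-])[cH:7][cH:4]1` an allyl group hangs on the ether oxygen O9, which is bonded to the ring carbon C5. The nitro group sits on C1, across the ring from C5, and C3 is the ring carbon next to C5 that carries a hydrogen. In the step to `[CH2:6]=[CH:2][CH2:12][C@@H:3]1[CH:8]=[C:1]([N+](=O)[O-])[CH:7]=[CH:4][C:5]1=[O:9]` the bond C3-C12 forms and O9-C6 breaks. C5-O9 rises to a double bond, as does C6-C2, while C2-C12 drops to a single bond. The reacting atoms O9, C5, C3, C12, C2 and C6 form a ring of six atoms at the transition state, in a chair shape.

From the structures alone, the forecaster reasoned that the ordered six-membered array should cost little in itself. It expected, however, that the ring would have to give up its cyclic conjugation before the new carbon-carbon bond could repay it, and that a strong carbon-oxygen bond would have to be broken as well. The forecaster thought the nitro group would draw electron density from the ring and should raise the barrier slightly. For the reaction energy, the forecaster argued that a new carbonyl and a new carbon-carbon bond would fall short of repaying the loss of the benzene ring, so that the step should be endothermic.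

A convention is needed at this point: energies are given in electronic energy at ωB97M-V/def2-TZVP//B3LYP-D3(BJ)/def2-SVP in the gas phase, unless something else is named, and a barrier is counted from the reactant at its lowest located minimum. The calculation gives a barrier of 41.4 kcal/mol in electronic energy above the reactant at its lowest located minimum at ωB97M-V/def2-TZVP//B3LYP-D3(BJ)/def2-SVP in the gas phase. On the height of the climb, the blind forecast of 33.0 kcal/mol for the barrier in electronic energy above the reactant at its lowest located minimum at ωB97M-V/def2-TZVP//B3LYP-D3(BJ)/def2-SVP in the gas phase came out 8.4 kcal/mol too low. For the dienone the calculation gives a reaction energy of 12.0 kcal/mol in electronic energy between the separate, relaxed molecules of the two sides at ωB97M-V/def2-TZVP//B3LYP-D3(BJ)/def2-SVP in the gas phase. On this quantity, the blind forecast of 7.0 kcal/mol for the reaction energy in electronic energy between the separate, relaxed molecules of the two sides at ωB97M-V/def2-TZVP//B3LYP-D3(BJ)/def2-SVP in the gas phase came out 5.0 kcal/mol too low.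

The quoted barrier depends on the level applied to the one geometry: the same saddle point gives a barrier in electronic energy above the reactant at its lowest located minimum in the gas phase of 35.6 kcal/mol at B3LYP-D3(BJ)/def2-SVP, 45.0 kcal/mol at M06-2X/def2-SVP, 42.8 kcal/mol at M06-2X/def2-TZVP and 41.4 kcal/mol at ωB97M-V/def2-TZVP. Set against the geometry's own level, going from B3LYP-D3(BJ)/def2-SVP to M06-2X/def2-SVP//B3LYP-D3(BJ)/def2-SVP, in electronic energy in the gas phase, raises the barrier by 9.4 kcal/mol. With the other basis set, going from B3LYP-D3(BJ)/def2-SVP to M06-2X/def2-TZVP//B3LYP-D3(BJ)/def2-SVP, in electronic energy in the gas phase, raises the barrier by 7.3 kcal/mol.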